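How high is the barrier of this step, when one saddle point can be quoted as so many different numbers?

Begin with the step as drawn: `CS(=O)(=O)[N:8]=[N+:2]=[N-:7].CS[C:1]#[CH:9]>>CS[c:1]1[n:7][n:2][n:8](S(C)(=O)=O)[cH:9]1`. On the azide, N8 carries the sulfonyl group, N2 stands in the middle and N7 is the free end. On the alkyne, C1 bears the methylthio group and C9 carries only its hydrogen. N8-C9 and N7-C1 are the two new bonds. The product is a five-membered ring of three nitrogens and two carbons.

As drawn, from left to right, this step is a 1,3-dipolar cycloaddition of an azide to an alkyne.

The forecaster reasoned that the sulfonyl group should lower the empty orbital of the azide, but mistook N8 for the electrophilic end, which in an azide is the terminal nitrogen, N7. It reasoned that the methylthio group should raise the filled orbital of the alkyne and make C9 the nucleophilic carbon. On the forecaster's premises, that pairing should bring the barrier below that of a plain azide with a plain alkyne. The forecaster reasoned that trading pi bonds for two new sigma bonds in a closing ring should make the step strongly downhill.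

Now we need a convention. Unless the sentence names something else, read every energy as electronic energy at ωB97M-V/def2-TZVP on geometries from B3LYP-D3(BJ)/def2-SVP in the gas phase and every barrier as measured from the separated molecules. The calculation finds an 18.8 kcal/mol barrier above the separated molecules, in electronic energy at ωB97M-V/def2-TZVP//B3LYP-D3(BJ)/def2-SVP in the gas phase. For the climb itself, the blind forecast of 17.0 kcal/mol for the barrier in electronic energy above the separated molecules at ωB97M-V/def2-TZVP//B3LYP-D3(BJ)/def2-SVP in the gas phase turned out 1.8 kcal/mol too low, which counts as a hit.

Next, change the kind of energy. The first move brings a 19.5 kcal/mol barrier above the separated molecules, in electronic energy with zero-point energy at ωB97M-V/def2-TZVP//B3LYP-D3(BJ)/def2-SVP in the gas phase. Then comes a 19.1 kcal/mol barrier above the separated molecules, in enthalpy at ωB97M-V/def2-TZVP//B3LYP-D3(BJ)/def2-SVP in the gas phase. After that stands a 31.9 kcal/mol barrier above the separated molecules, in free energy (harmonic, 1 atm) at ωB97M-V/def2-TZVP//B3LYP-D3(BJ)/def2-SVP in the gas phase.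

The treatment of low modes after Grimme gives each vibration an entropy between that of a harmonic oscillator and that of a free rotor, closer to the rotor the softer the vibration, while zero-point energy and enthalpy stay harmonic. That treatment brings a 32.6 kcal/mol barrier above the separated molecules, in free energy (low modes after Grimme, 1 atm) at ωB97M-V/def2-TZVP//B3LYP-D3(BJ)/def2-SVP in the gas phase. Back with harmonic modes, the other standard state leaves a 30.0 kcal/mol barrier above the separated molecules, in free energy (harmonic, 1 M) at ωB97M-V/def2-TZVP//B3LYP-D3(BJ)/def2-SVP in the gas phase. Its low-mode partner is a 30.7 kcal/mol barrier above the separated molecules, in free energy (low modes after Grimme, 1 M) at ωB97M-V/def2-TZVP//B3LYP-D3(BJ)/def2-SVP in the gas phase.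

Now keep the structures and change the level: one set of structures, the saddle point and the minima on both sides as optimised at B3LYP-D3(BJ)/def2-SVP, gives a barrier in electronic energy above the separated molecules in the gas phase of 12.9 kcal/mol at B3LYP-D3(BJ)/def2-SVP, 18.1 kcal/mol at M06-2X/6-311+G(d,p), 21.5 kcal/mol at M06-2X/def2-TZVP, 21.5 kcal/mol at ωB97X-D/def2-TZVP and 18.8 kcal/mol at ωB97M-V/def2-TZVP. The geometry's own level serves as the yardstick next. With B3LYP-D3(BJ)/def2-SVP as the reference, M06-2X/6-311+G(d,p)//B3LYP-D3(BJ)/def2-SVP gives a barrier, counted from the separated molecules, that is 5.2 kcal/mol higher, in electronic energy in the gas phase. Likewise, with B3LYP-D3(BJ)/def2-SVP as the reference, M06-2X/def2-TZVP//B3LYP-D3(BJ)/def2-SVP gives a barrier, counted from the separated molecules, that is 8.6 kcal/mol higher, in electronic energy in the gas phase. In the same comparison, with B3LYP-D3(BJ)/def2-SVP as the reference, ωB97X-D/def2-TZVP//B3LYP-D3(BJ)/def2-SVP gives a barrier, counted from the separated molecules, that is 8.6 kcal/mol higher, in electronic energy in the gas phase.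

Last comes the medium. Going from the gas phase to a conductor-like polarizable continuum model of acetonitrile at B3LYP-D3(BJ)/def2-SVP, in electronic energy, raises the barrier, counted from the separated molecules, by 2.5 kcal/mol. Then, going from the gas phase to the SMD (solvation model based on density) continuum model of acetonitrile at B3LYP-D3(BJ)/def2-SVP, in electronic energy, moves the barrier, counted from the separated molecules, by 1.0 kcal/mol: the two values count as about the same. A further pair of media remains. Going from the gas phase to a conductor-like polarizable continuum model of toluene at B3LYP-D3(BJ)/def2-SVP, in electronic energy, raises the barrier, counted from the separated molecules, by 1.4 kcal/mol. Finally, going from the gas phase to the SMD (solvation model based on density) continuum model of toluene at B3LYP-D3(BJ)/def2-SVP, in electronic energy, moves the barrier, counted from the separated molecules, by 0.1 kcal/mol: the two values count as about the same.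

One question remains: where does the step lead? The step ends with a -60.3 kcal/mol reaction energy between the minima at the two ends of the path, in electronic energy at ωB97M-V/def2-TZVP//B3LYP-D3(BJ)/def2-SVP in the gas phase. The geometry's own level has a -59.3 kcal/mol reaction energy between the minima at the two ends of the path, in electronic energy at B3LYP-D3(BJ)/def2-SVP in the gas phase. The two sides show a -65.1 kcal/mol reaction energy between the separate, relaxed molecules of the two sides, in electronic energy at ωB97M-V/def2-TZVP//B3LYP-D3(BJ)/def2-SVP in the gas phase. The blind forecast of -65.0 kcal/mol for the reaction energy in electronic energy between the separate, relaxed molecules of the two sides at ωB97M-V/def2-TZVP//B3LYP-D3(BJ)/def2-SVP in the gas phase turned out 0.1 kcal/mol too high, which counts as a hit.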